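`CC(C)[N:1]=[N+:7]=[N-:9].COC[C:8]#[N:2]`

What does exchanging the methoxymethyl group on C8 for a 3,5-difluorophenyl group do to the step in which an azide and a nitrile close a tetrazole ring?

Both reactions start from the same azide, `CC(C)[N:1]=[N+:7]=[N-:9]`, whose chain N1, N7, N9 carries an isopropyl group on N1. Both also use the same reacting unit in the partner, the C8-N2 triple bond of a nitrile. The two reactions as drawn are `CC(C)[N:1]=[N+:7]=[N-:9].COC[C:8]#[N:2]>>COC[c:8]1[n:1](C(C)C)[n:7][n:9][n:2]1` and `CC(C)[N:1]=[N+:7]=[N-:9].Fc1cc(F)cc([C:8]#[N:2])c1>>CC(C)[n:1]1[n:7][n:9][n:2][c:8]1-c1cc(F)cc(F)c1`. In each, two bonds form in the same step: N1-C8 and N9-N2. The reacting atoms form a ring of five atoms at the transition state, and C8-N2, a triple bond in the nitrile, is a ring bond in the product.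

The one change is the group on C8. The methoxymethyl group joins C8 through a methylene carbon, as in `COC[C:8]#[N:2]`. The 3,5-difluorophenyl group joins it through a carbon of a six-membered ring, as in `[N:2]#[C:8]c1cc(F)cc(F)c1`. The change therefore sits directly on an atom that gains a bond, N1-C8, and one atom away from N2, the nitrile end of the other new bond, N9-N2.

Three questions are open. How high is the barrier in each member? What happens at the changed carbon, in N1-C8? What happens at the far end of the nitrile, in N9-N2?

For the energies, the level is ωB97M-V/def2-TZVP//B3LYP-D3(BJ)/def2-SVP in the gas phase, the energies are given in electronic energy and a barrier is counted from the separated molecules, unless something else is named. In the calculation, from the methoxymethyl member to the 3,5-difluorophenyl member the barrier in electronic energy above the separated molecules at ωB97M-V/def2-TZVP//B3LYP-D3(BJ)/def2-SVP in the gas phase goes up by 1.2 kcal/mol, from 22.4 kcal/mol to 23.6 kcal/mol.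

Next come the two transition states, for which charges are IAO charges and bond orders are Wiberg bond orders in the IAO basis, at B3LYP-D3(BJ)/def2-SVP. The bond at the changed carbon is the natural place to begin: how long is N1-C8 in each member, and what charge do N1 and C8 carry? The same two questions then go to N9-N2, with its atoms N9 and N2. The optimised structures answer both at once: the two members are about the same in the N1-C8 distance, the N9-N2 distance, the charge on N1, the charge on N9, the charge on C8 and the charge on N2, all at the transition state. As for the position along the path, the transition state is early in both members.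

The step ends in the tetrazoles `COC[c:8]1[n:2][n:9][n:7][n:1]1C(C)C` and `CC(C)[n:1]1[n:7][n:9][n:2][c:8]1-c1cc(F)cc(F)c1`, where the isopropyl group on N1 and the group on C8 stand on neighbouring ring atoms. For these end points, the reaction energy in electronic energy between the separate, relaxed molecules of the two sides at ωB97M-V/def2-TZVP//B3LYP-D3(BJ)/def2-SVP in the gas phase for the 3,5-difluorophenyl member, -34.7 kcal/mol, is higher than that for the methoxymethyl member, -36.7 kcal/mol.

For the method that produced the geometries, the barrier in electronic energy above the separated molecules at B3LYP-D3(BJ)/def2-SVP in the gas phase for the 3,5-difluorophenyl member, 19.0 kcal/mol, is higher than that for the methoxymethyl member, 16.1 kcal/mol.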